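`[CH:6]#[N+:9][CH2-:1].CC(C)[C:2]#[C:8]C>>CC(C)[C:2]1=[C:8](C)[CH2:1][N:9]=[CH:6]1`

`C[C:6]#[N+:9][CH2-:1].CC(C)[C:2]#[C:8]C>>CC(C)[C:2]1=[C:8](C)[CH2:1][N:9]=[C:6]1C`

As drawn, from left to right, either reaction is a 1,3-dipolar cycloaddition of a nitrile ylide to an alkyne.

The single change between the two structures lies on C6 of the nitrile ylide: the hydrogen member carries a hydrogen there, the methyl member a methyl group. Everything else in the two drawings is the same. The ylide is a chain of three atoms, C6, N9 and C1, with a formal positive charge on N9 and a formal negative charge on the methylene end, C1. The other molecule in both members is one internal alkyne, whose triple bond C2-C8 has an isopropyl group on C2 and a methyl group on C8. In both members two bonds form, C6-C2 and C1-C8, and no bond breaks as drawn. C2-C8 is drawn triple in the alkyne and double in the product, and the carbon-nitrogen triple bond of the ylide is likewise drawn double in the product. The changed group stands directly on a reacting atom: C6 is the carbon on which the new bond C6-C2 forms. Each product is a neutral five-membered ring holding one nitrogen. Around that ring, C6 is double-bonded to N9, N9 is joined to the methylene carbon C1, C1 to C8, C8 is double-bonded to C2, and C2 closes back onto C6.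

Which barrier is the lower is said only for gaps over 1.0 kcal/mol; the numbers compared are barriers at B3LYP-D3(BJ)/def2-SVP in the gas phase; both members' barriers are counted from the separated molecules; each structure is optimised at B3LYP-D3(BJ)/def2-SVP, and the harmonic frequencies are computed on it at the same level; 298.15 K and 1 atm, ideal gas, are the conditions of the free energies; from two separated molecules a barrier in free energy also counts the free motion that is lost when the two move as one at the saddle point, which the electronic energy leaves out.

The hydrogen member's barrier stands at 9.8 kcal/mol and the methyl member's at 8.6 kcal/mol in electronic energy: the methyl member has the lower barrier, by 1.2 kcal/mol.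

In free energy the barrier is 23.4 kcal/mol for the hydrogen member and 21.7 kcal/mol for the methyl member; the gap is 1.7 kcal/mol, and the lower barrier is the methyl member's.

From electronic energy to free energy the hydrogen member's barrier moves by +13.6 kcal/mol and the methyl member's by +13.1 kcal/mol: the gap (the methyl member's barrier less the hydrogen member's) goes from -1.2 kcal/mol to -1.7 kcal/mol and so moves by 0.5 kcal/mol.

Taking the counted pairs of the class together, 242 pairs of 245 reactions, the sizes of the moves have these medians: 12.3 kcal/mol for a barrier, 0.5 kcal/mol for a gap; for eight of ten gaps the move is 1.0 kcal/mol or less; 167 of the pairs have a gap that is called in electronic energy: in free energy the order is kept in 147 of these, turned round in 1 and too close to call in 19; this pair is one of those counted.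

Should a further pair of this class come up, the gap in electronic energy carries over to free energy as it is, within 1.0 kcal/mol in eight cases of ten; a barrier by itself moves by 12.3 kcal/mol in the median, at least twice as far as a gap (0.5 kcal/mol); how true the harmonic treatment is lies outside these numbers.

This pair's gap moves by 0.5 kcal/mol, within the allowance of 1.0 kcal/mol; and the order stands: the lower barrier is the methyl member's in electronic energy and in free energy.

How often such an estimate holds was counted on some computed cases of the class; for further cases it may hold less often.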